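Question: for the reaction `CC(=O)[N-:6][N+:9](C)=[CH2:1].C/[CH:8]=[CH:5]\OC(F)(F)F>>CC(=O)[N:6]1[N:9](C)[CH2:1][C@H:8](C)[C@@H:5]1OC(F)(F)F`, how high is the barrier, how long are the two forming bonds at the transition state, and how far along the path does that transition state stand?

The forecaster thought at once of C1 as the electrophilic end of the dipole, because it stood next to the positively charged N9. The oxygen on C5 was thought to push electron density toward C8, which would make C8 the nucleophilic end. The trifluoromethyl group was thought to blunt that donation considerably. The forecaster concluded that C1 should pair with C8 and that this bond should run ahead at the transition state. N6-C5 was expected to trail and to stay the longer of the two contacts, because the acyl group would leave N6 less nucleophilic. The forecaster judged the barrier from two features: the acyl group would stabilize the dipole and the alkene would be only weakly activated. The forecaster pictured a central transition state, since both forming bonds should still be long against the product and the ring should be only partly organized.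

Now to the structures as drawn. As drawn, from left to right, this step is a 1,3-dipolar cycloaddition of an azomethine imine to an alkene. Partner A is `[CH2:1]=[N+:9](C)[N-:6]C(C)=O`, which bears C1, N6 and N9, and partner B is `C/[CH:8]=[CH:5]\OC(F)(F)F`, which bears C5 and C8. C1 is the methylene end of partner A and is bonded to N9, which carries a methyl group, while N6 bears the acetyl group. On partner B, C5 bears the trifluoromethoxy group and C8 bears the methyl group. Two bonds form, C1-C8 and N6-C5, while C1-N9 and C8-C5 each drops to a single bond. The product is drawn with a five-membered ring.

The calculation locates an exo transition state with a single imaginary frequency of 406i cm-1. The path runs in one stage.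

Geometry is the next part of the answer. The optimised structure has a C1-C8 distance of 2.07 Å at the transition state. The forecast of 2.15 Å for C1-C8 is 0.08 Å longer than the calculated value and counts as a hit. Across the nitrogen end the geometry shows an N6-C5 distance of 2.42 Å, and the forecast of 2.45 Å for N6-C5 is 0.03 Å longer than the calculated value and counts as a hit. The path ends with a C1-C8 distance of 1.54 Å at the product end of the path and an N6-C5 distance of 1.43 Å.

How far the bonds have come is a matter of bond orders. By bond order is meant the Wiberg bond order in the IAO basis, by charge the IAO charge, at B3LYP-D3(BJ)/def2-SVP. The two new contacts carry C1-C8 with a bond order of 0.44 at the transition state and N6-C5 with a bond order of 0.25. On the same scale, the two bonds drawn double in the reactants stand at C1-N9 with a bond order of 1.33 and C8-C5 with a bond order of 1.47. Measured against the whole path, C1-C8 stands at 45% of its change in bond order, and N6-C5 stands at 24% of its change in bond order. On average the two forming bonds stand at 34% of their change in bond order, with a synchronicity of 0.70 at the transition state. The blind forecast that the transition state would be central does not hold: this is an early transition state. Between the two new bonds, at the transition state, N6-C5 is less advanced than C1-C8. The motion across the saddle point is shared out as well: of the stretching of the two forming bonds in the imaginary mode, C1-C8 makes up 77%.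

Energy is the remaining question. The level is PBE0-D3(BJ)/def2-TZVP//B3LYP-D3(BJ)/def2-SVP in the gas phase, the energies are given in free energy (low modes after Grimme, 1 M) and a barrier is counted from the complex of the two partners, unless something else is named. Bending the two partners into shape has its price, and the electronic distortion energy of partner A at B3LYP-D3(BJ)/def2-SVP in the gas phase, 16.6 kcal/mol, is larger than that of partner B, 11.3 kcal/mol. The 16.6 kcal/mol of electronic energy to distort partner A, the 11.3 kcal/mol of electronic energy to distort partner B and the electronic interaction energy of -21.2 kcal/mol between them add up to the barrier of 6.7 kcal/mol in electronic energy above the separated molecules at B3LYP-D3(BJ)/def2-SVP in the gas phase. Across the path as a whole the calculation gives a reaction energy of -35.7 kcal/mol between the minima at the two ends of the path, in free energy (low modes after Grimme, 1 M) at PBE0-D3(BJ)/def2-TZVP//B3LYP-D3(BJ)/def2-SVP in the gas phase. The height asked for in the question comes out as a 16.7 kcal/mol barrier above the complex of the two partners, in free energy (low modes after Grimme, 1 M) at PBE0-D3(BJ)/def2-TZVP//B3LYP-D3(BJ)/def2-SVP in the gas phase. The blind forecast of 18.0 kcal/mol for the barrier in free energy (low modes after Grimme, 1 M) above the complex of the two partners at PBE0-D3(BJ)/def2-TZVP//B3LYP-D3(BJ)/def2-SVP in the gas phase lies 1.3 kcal/mol over the calculated value and counts as a hit.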